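`[Pd+:6](<-[OH:5][B-:2]1([c:4]2ccc(F)cc2)OCCO1)([c:3]1cc2c(nc1C1CC1)ncc(C(=O)N[C@H]1C[C@](O)(C1)C)c2)<-[P:1](C(C)C)(C(C)C)C(C)C`

Next to the metal I see P1, the ring carbon C3 of a naphthyridine with a cyclopropyl group beside it, and the hydroxyl oxygen O5. I write the step out. `[Pd+:6](<-[OH:5][B-:2]1([c:4]2ccc(F)cc2)OCCO1)([c:3]1cc2c(nc1C1CC1)ncc(C(=O)N[C@H]1C[C@](O)(C1)C)c2)<-[P:1](C(C)C)(C(C)C)C(C)C>>[Pd:6]([c:3]1cc2c(ncc(c2)C(N[C@H]2C[C@](O)(C2)C)=O)nc1C1CC1)([c:4]1ccc(cc1)F)(<-[OH:5][B:2]1OCCO1)<-[P:1](C(C)C)(C(C)C)C(C)C` The step is the transmetalation of an aryl boronate to palladium. P1 belongs to triisopropylphosphine. At the start C4 is bound to B2 and already reaches the fourth site on Pd6. C4 sits in a fluorophenyl ring. Boron B2 carries O5, C4 and both oxygens of a glycol ester ring. O5 ties Pd6 to B2, and I count a ring of Pd6, O5, B2 and C4. The bond Pd6-C4 is completed, and C4-B2 is lost. At the end B2 holds only O5 and the glycol oxygens. The neural network potential OrbMol v2 yielded both geometries and energies.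

The forecaster, working blind from the drawing, took palladium as a cationic square-planar centre and boron as a tetrahedral, negatively charged one, tied by the bridging hydroxyl into a preorganised zwitterion. The electron-poor metal, the forecaster reasoned, ought to pull hard on the electron-rich carbon-boron bond from the site opposite the phosphine. The ring through the metal, oxygen, boron and carbon already stood, and the fluoroaryl ring only had to slide from boron to palladium, which suggested little reorganisation and a modest barrier, helped by the glycol oxygens. The saddle point was pictured slightly before the midpoint at boron, with the palladium contact well developed and the aryl ring bridging roughly perpendicular to the coordination plane. The product was credited with neutralised charges, a strong palladium-aryl bond and a planar boron with oxygen donation. Against that, the forecaster charged a cost for the cis diaryl arrangement and settled on a moderately exothermic step.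

I follow C4 first, the atom that moves. Pd6-C4 passes from 2.36 Å in the first minimum to 2.14 Å in the transition structure and to 2.03 Å in the second minimum. The guess of 2.18 Å for the forming bond at the saddle point ended up 0.04 Å too long. C4-B2 passes from 1.64 Å in the first minimum to 2.00 Å in the transition state. The guess for the breaking bond at the transition state, 1.90 Å, lay 0.10 Å too short. I look at the other atoms on the metal. At the saddle point the four atoms on Pd6 pair off, C4 across from P1 and O5 across from C3. The angle C3-Pd6-C4 reads 89° at the transition state, against 102° in the first minimum and 83° in the second minimum. The angle C3-Pd6-O5 reads 167° at the saddle, against 171° in the first minimum and 168° in the second minimum. Next I check the bonds that stay. In the first minimum Pd6-C3 is 1.97 Å, at the saddle point 1.98 Å, in the second minimum 1.98 Å. In the first minimum Pd6-P1 is 2.28 Å, at the saddle point 2.34 Å, in the second minimum 2.42 Å. B2-O5 is 1.55 Å in the first minimum, 1.46 Å in the transition state and 1.39 Å in the second minimum. The potential aims to copy ωB97M-V in def2-TZVPD. I turn to the energies. Barriers start from the starting form, as gas-phase electronic energy. The step costs an 11.5 kcal/mol barrier. The barrier is that of one starting conformer. For the barrier the guess came to 9.0 kcal/mol, 2.5 kcal/mol too low. The end lies 1.1 kcal/mol below the start, which leaves 12.6 kcal/mol for the reverse step. The guess for end minus start, -14.0 kcal/mol, lay 12.9 kcal/mol too low. Just this one step of the cycle was calculated.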